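This case begins at the reactant end of the path, with an open chain in which every bond still stands as drawn. The step under discussion is `FC(F)[C:9]#[N+:8][N-:3][C:6](C(F)(F)F)=[CH2:7]>>FC(F)[C:9]1=[N:8][N:3]=[C:6](C(F)(F)F)[CH2:7]1`. As drawn, from left to right, this step is a 1,5-electrocyclisation of an N-vinyl nitrile imine.

Reading the labels along the chain, C9 carries the difluoromethyl group and is triply bonded to N8, which bears the formal positive charge. N8 is singly bonded to N3, which bears the formal negative charge. N3 is singly bonded to C6. C6 carries the trifluoromethyl group and is doubly bonded to C7, a methylene end. The two termini of this chain are C9 and C7, and the single new bond, C9-C7, joins them. The drawn product holds a five-membered ring and no formal charges. As drawn, C6-C7 drops to a single bond, N3-C6 rises to a double bond, and C9-N8 drops to a double bond. The drawing alone leaves three matters open: where the transition state lies on the way, how high it stands, and how far C9-C7 has come there.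

Two conventions apply to the numbers that come next. The setting, unless another is named: electronic energy, B3LYP-D3(BJ)/def2-SVP, the gas phase, with a barrier measured from the minimum at the reactant end of the path. Bond orders are Wiberg bond orders in the IAO basis.

The atoms to look at are the chain's ends, C9 and C7. At 4% of the stretch of the path in which the bonds change, the electronic energy at B3LYP-D3(BJ)/def2-SVP in the gas phase is 14.2 kcal/mol above the minimum at the reactant end of the path, with C9-C7 at 2.64 Å (bond order 0.15).

Where on the way does the transition state lie? The transition state comes at 30% of the stretch of the path in which the bonds change.

How high does it stand above the reactant? The calculation gives a barrier of 18.2 kcal/mol in electronic energy above the minimum at the reactant end of the path at B3LYP-D3(BJ)/def2-SVP in the gas phase. Right beside it stands a barrier of 15.1 kcal/mol in electronic energy above the minimum at the reactant end of the path at ωB97M-V/def2-TZVP//B3LYP-D3(BJ)/def2-SVP in the gas phase.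

How far has the forming bond C9-C7 come at that transition state? At the transition state the forming bond stands at 26% of its change in bond order; under 40% counts as early and over 60% as late, so it is early; the per cent of the stretch measures something else, the place on the way. The path has a single stage.

At what place on the way does C9-C7 pass the middle of its change? C9-C7 is half changed at 48% of the stretch of the path in which the bonds change.

Attention then returns to C9 and C7, the atoms that the new bond joins. At 95% of the stretch of the path in which the bonds change, the electronic energy at B3LYP-D3(BJ)/def2-SVP in the gas phase is 21.2 kcal/mol below the minimum at the reactant end of the path, with C9-C7 at 1.68 Å (bond order 0.95). At 95% of that stretch the path is not yet at its end: the energy there lies 19.3 kcal/mol above the minimum at the product end of the path. The step has a reaction energy of -40.5 kcal/mol in electronic energy between the minima at the two ends of the path at B3LYP-D3(BJ)/def2-SVP in the gas phase. This step's reaction energy is better taken from ωB97M-V/def2-TZVP, which on the same geometries gives -52.0 kcal/mol.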